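Exam question: give the bonds that change in the reaction `CC[CH:9]=[N+:4]=[N-:7].CC(C)N(C)[C:6]#[N:8]>>CC[C@@H:9]1[N:4]=[N:7][N:8]=[C:6]1N(C)C(C)C`, then follow it along its path from the reactant end to the product end.

Answer: start with the structures. In the partner `CC[CH:9]=[N+:4]=[N-:7]`, C9 carries an ethyl group and one hydrogen atom and is drawn doubly bonded to N4, which bears the formal positive charge; N4 is drawn doubly bonded to the terminal atom N7, which bears the formal negative charge. In the partner `CC(C)N(C)[C:6]#[N:8]`, C6 carries a nitrogen substituent, itself bearing a methyl group and an isopropyl group, and is drawn triply bonded to N8. So C9 and N7 are the two ends of a three-atom chain, and C6 and N8 are the two atoms of the cyano group. In the product `CC[C@@H:9]1[N:4]=[N:7][N:8]=[C:6]1N(C)C(C)C`, C9 still carries its ethyl group and its hydrogen atom, C6 still carries the substituted nitrogen, and C9, N4, N7, N8 and C6 make up a ring of five atoms. C9-C6 is a new bond, and N7-N8 is a new bond. C9-N4 drops to a single bond. C6-N8 is drawn triple in the partner and double in the ring.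

As drawn, from left to right, this step is a 1,3-dipolar cycloaddition of a diazo compound to a cyano group. Along the path the bonds change in one stage.

Turning from the drawings to the calculation: what follows is electronic energy at B3LYP-D3(BJ)/def2-SVP in the gas phase, with each barrier counted from the complex of the two partners, wherever nothing else is named. By bond order is meant the Wiberg bond order in the IAO basis.

The pairs to look at are C9 with C6 and N7 with N8: 3% into the stretch of the path in which the bonds change, the electronic energy at B3LYP-D3(BJ)/def2-SVP in the gas phase stands at 15.4 kcal/mol above the complex of the two partners; C9-C6 is 2.56 Å long (bond order 0.07), N7-N8 is 2.63 Å long (0.04).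

Where does the transition state lie? 38% of the stretch of the path in which the bonds change lies before the transition state.

How far have the two forming bonds come there? The two forming bonds have made 32% of their change in bond order at the transition state, on average: by that measure (under 40% early, over 60% late) it is early; where it lies on the way, in per cent of the stretch, is another measure.

How high is that transition state? The calculation gives a barrier of 23.4 kcal/mol at B3LYP-D3(BJ)/def2-SVP in the gas phase, in electronic energy, above the complex of the two partners. Beside it stands a barrier of 24.6 kcal/mol at ωB97M-V/def2-TZVP//B3LYP-D3(BJ)/def2-SVP in the gas phase, in electronic energy, above the complex of the two partners.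

Once more C9 with C6 and N7 with N8 are the pairs to look at: 98% into the stretch of the path in which the bonds change, the electronic energy at B3LYP-D3(BJ)/def2-SVP in the gas phase stands at 9.4 kcal/mol below the complex of the two partners; C9-C6 is 1.53 Å long (bond order 0.96), N7-N8 is 1.51 Å long (1.01).

From the point at 98% of that stretch the energy has 7.5 kcal/mol yet to fall to the minimum at the product end of the path. The step has a reaction energy of -16.9 kcal/mol at B3LYP-D3(BJ)/def2-SVP in the gas phase, in electronic energy, between the minima at the two ends of the path.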